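How is the barrier of this step corrected, and what margin do I keep on a further step of its class?

Let us begin with the groups on sulfur and nitrogen, as the drawing has them: `C[S@:4](=[N:2]S(=O)(=O)c1ccco1)[C:8](C)(C)[CH3:6]>>C[S:4][NH:2]S(=O)(=O)c1ccco1.C[C:8](C)=[CH2:6]`. The step drawn here, read from left to right, is a syn elimination of a sulfilimine over five centres, the nitrogen taking the beta hydrogen, giving an alkene and a sulfenamide.

In the reactant, S4 carries three groups: a methyl group, a tert-butyl group bound through its central carbon C8, and N2, drawn with a double bond to sulfur. S4 is drawn as a stereocentre. N2 carries one further group and bears no hydrogen. That group is a sulfonyl group, whose sulfur bears two oxo groups and a furan ring, attached at the ring carbon next to the ring oxygen. C8 carries S4, two methyl groups and C6. C6 is the third methyl carbon of the tert-butyl group, and one of its hydrogens is named H6.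

Read along the drawn bonds, the reacting atoms form a chain: H6 on C6, C6 on C8, C8 on S4, S4 on N2. Two bonds break, H6-C6 and C8-S4, and one forms, H6-N2. C6-C8 rises to a double bond. The bond between S4 and N2 is drawn double in the reactant and single in the product.

The sulfenamide is new in that N2 now bears the former H6, and S4 bears only the methyl group and N2. In the alkene, C6 is a methylene end, and C8 bears two methyl groups.

Both barriers start from the reactant at its lowest located minimum; B3LYP-D3(BJ)/def2-SVP is the level of geometries, harmonic frequencies and energies alike; the gas is ideal, 1 atm, 298.15 K; in this class one molecule passes through the saddle point. To the electronic barrier are added the changes in zero-point energy and thermal enthalpy and the entropy term, which is minus the temperature times the change in entropy. In electronic energy the barrier is 20.4 kcal/mol, in free energy 16.8 kcal/mol: this step's correction comes to -3.6 kcal/mol. By itself the entropy term is -0.1 kcal/mol: on one molecule's way to the saddle point, translation and nearly all rotation stay as they were. Four in five of 95 counted steps of the class show a correction from -4.2 kcal/mol to -3.1 kcal/mol, median -3.6 kcal/mol; this step's correction lies inside that range. The rule to carry over: electronic barrier less 3.6 kcal/mol gives the barrier in free energy, within 0.6 kcal/mol for at least four in five counted steps. Here: 16.8 kcal/mol with the median correction, 16.8 kcal/mol by the calculation: 0.0 kcal/mol apart, inside the margin. B3LYP-D3(BJ)/def2-SVP puts this step's electronic barrier too low: on the same geometries ωB97M-V/def2-TZVP gives 32.6 kcal/mol.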